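To make and break in `CC[S@:9]([CH2:2][CH3:7])=[N:3]S(=O)(=O)c1ccco1>>[CH2:7]=[CH2:2].CC[S:9][NH:3]S(=O)(=O)c1ccco1`: H7-N3 forms, H7-C7 breaks, C2-S9 breaks. Reading the left side: S9 carries two ethyl groups and is double-bonded to N3, and N3 carries the sulfonyl group with the furan ring. C2 is the methylene of one ethyl group, C7 is its methyl end, and H7 is one of the hydrogens on C7. On the right, C7-C2 rises to a double bond, and that ethyl group leaves as `[CH2:7]=[CH2:2]`. In `CC[S:9][NH:3]S(=O)(=O)c1ccco1`, S9 keeps the other ethyl group and its link to N3, which drops to a single bond, and N3 now bears the former H7. The sulfonyl group and the furan ring are drawn alike on both sides.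

As drawn, from left to right, this step is a syn elimination of a sulfilimine over five centres, the nitrogen taking the beta hydrogen, giving an alkene and a sulfenamide.

Note on the setup: the saddle point and the minima on both sides were optimised at B3LYP-D3(BJ)/def2-SVP in the gas phase. Every other level here is a single point on those same structures. Open questions: how high is the saddle point above the reactant at the geometry's own level? What do the other levels give for the same structures? What does the reaction energy come to at each level? And what is each shift against the geometry's own level?

Unless something else is named, barriers are counted from the reactant at its lowest located minimum and given in electronic energy, in the gas phase, at B3LYP-D3(BJ)/def2-SVP. The step starts from a barrier of 23.2 kcal/mol in electronic energy above the reactant at its lowest located minimum at B3LYP-D3(BJ)/def2-SVP in the gas phase.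

Keep the same functional and swap only the basis set: the calculation gives a barrier of 26.5 kcal/mol in electronic energy above the reactant at its lowest located minimum at B3LYP-D3(BJ)/6-31G(d)//B3LYP-D3(BJ)/def2-SVP in the gas phase. The third basis set on that functional brings a barrier of 28.7 kcal/mol in electronic energy above the reactant at its lowest located minimum at B3LYP-D3(BJ)/def2-TZVP//B3LYP-D3(BJ)/def2-SVP in the gas phase. Now a different functional: the step carries a barrier of 28.9 kcal/mol in electronic energy above the reactant at its lowest located minimum at M06-2X/6-311+G(d,p)//B3LYP-D3(BJ)/def2-SVP in the gas phase. The remaining functional comes with two basis sets, and the step has a barrier of 29.1 kcal/mol in electronic energy above the reactant at its lowest located minimum at ωB97X-D/6-311+G(d,p)//B3LYP-D3(BJ)/def2-SVP in the gas phase. On the other of those two basis sets, the step has a barrier of 28.3 kcal/mol in electronic energy above the reactant at its lowest located minimum at ωB97X-D/def2-SVP//B3LYP-D3(BJ)/def2-SVP in the gas phase.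

Now the reaction energies, in the same order. The list opens with a 2.1 kcal/mol reaction energy in electronic energy between the separate, relaxed molecules of the two sides at B3LYP-D3(BJ)/def2-SVP in the gas phase. Swapping the basis set gives a 6.1 kcal/mol reaction energy in electronic energy between the separate, relaxed molecules of the two sides at B3LYP-D3(BJ)/6-31G(d)//B3LYP-D3(BJ)/def2-SVP in the gas phase. The third basis set brings a 6.5 kcal/mol reaction energy in electronic energy between the separate, relaxed molecules of the two sides at B3LYP-D3(BJ)/def2-TZVP//B3LYP-D3(BJ)/def2-SVP in the gas phase. The second functional brings a 1.3 kcal/mol reaction energy in electronic energy between the separate, relaxed molecules of the two sides at M06-2X/6-311+G(d,p)//B3LYP-D3(BJ)/def2-SVP in the gas phase. The remaining functional has a 1.1 kcal/mol reaction energy in electronic energy between the separate, relaxed molecules of the two sides at ωB97X-D/6-311+G(d,p)//B3LYP-D3(BJ)/def2-SVP in the gas phase. Its other basis set has a 1.9 kcal/mol reaction energy in electronic energy between the separate, relaxed molecules of the two sides at ωB97X-D/def2-SVP//B3LYP-D3(BJ)/def2-SVP in the gas phase.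

Last come the shifts of the barrier, level by level, in the order used above. With the basis set swapped, set against B3LYP-D3(BJ)/def2-SVP, B3LYP-D3(BJ)/6-31G(d)//B3LYP-D3(BJ)/def2-SVP raises the barrier, counted from the reactant at its lowest located minimum, by 3.3 kcal/mol; both barriers are in electronic energy in the gas phase. With the third basis set, set against B3LYP-D3(BJ)/def2-SVP, B3LYP-D3(BJ)/def2-TZVP//B3LYP-D3(BJ)/def2-SVP raises the barrier, counted from the reactant at its lowest located minimum, by 5.5 kcal/mol; both barriers are in electronic energy in the gas phase. For the second functional, set against B3LYP-D3(BJ)/def2-SVP, M06-2X/6-311+G(d,p)//B3LYP-D3(BJ)/def2-SVP raises the barrier, counted from the reactant at its lowest located minimum, by 5.7 kcal/mol; both barriers are in electronic energy in the gas phase. For the remaining functional, set against B3LYP-D3(BJ)/def2-SVP, ωB97X-D/6-311+G(d,p)//B3LYP-D3(BJ)/def2-SVP raises the barrier, counted from the reactant at its lowest located minimum, by 5.9 kcal/mol; both barriers are in electronic energy in the gas phase. On its other basis set, set against B3LYP-D3(BJ)/def2-SVP, ωB97X-D/def2-SVP//B3LYP-D3(BJ)/def2-SVP raises the barrier, counted from the reactant at its lowest located minimum, by 5.1 kcal/mol; both barriers are in electronic energy in the gas phase.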